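`c1c(cc(cc1)CN1C(=O)[CH2:1][N:5]([C:3](=[O:6])[c:7]2[c:2](nc(s2)-c2ccccc2)C)[CH2:4][C@@H]1CCc1ccccc1)C(F)(F)F`

The bond C3-N5 is the part that moves: it ties the carbonyl C3-O6 to the ring nitrogen N5 of this molecule: `c1c(cc(cc1)CN1C(=O)[CH2:1][N:5]([C:3](=[O:6])[c:7]2[c:2](nc(s2)-c2ccccc2)C)[CH2:4][C@@H]1CCc1ccccc1)C(F)(F)F`. No bond forms or breaks: this is a turn around the carbon-nitrogen bond of a tertiary amide. At its carbon end, C3 also holds C7, a member of a five-membered aromatic ring that contains sulfur and nitrogen and carries a methyl group on C2 and a phenyl group on the carbon between nitrogen and sulfur. At its nitrogen end, N5 sits in a six-membered ring, a piperazinone, with a methylene group on each side. C1 leads to the ring carbonyl, while C4 leads to the ring carbon bearing a phenylethyl chain. The other ring nitrogen bears a benzyl group with a trifluoromethyl substituent at the meta position. The origin of both energies and geometries is a neural network potential named OrbMol v2.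

The drawing leaves several matters open. Which methylene group lies beside O6 at each end of the motion, and how far does each torsion travel? What happens to the bond C3-N5 and to the shape at N5 at the top? Does the carbonyl respond? Does the aromatic ring on C3 stay still, or does it take part? What does the crossing cost, and do the ends lie level?

The side of O6 is held by C1 at the outset and by C4 at the finish. The torsion O6-C3-N5-C1 is about -5° at the outset, 66° at the top and about 145° at the finish. The dihedral angle O6-C3-N5-C4 reads -58° at the top, against about -150° at the outset and about 0° at the finish. At the top both groups on N5 lean toward O6, one on each face of the carbonyl plane. C3-N5 passes from 1.38 Å at the outset to 1.44 Å at the top and to 1.38 Å at the finish. The angle sum at N5 reads about 335° at the top, against 352° at the outset and 352° at the finish. C3-O6 comes to 1.21 Å at the top, against 1.22 Å at the outset and 1.22 Å at the finish. A turn about C7-C3 comes with the motion. The tilt about C7-C3, counted from flat, reads about 0° at the top, against about 50° at the outset and about 40° at the finish. At the top C3-C7 measures 1.45 Å; it is 1.49 Å at the outset and 1.48 Å at the finish. The potential stands in for ωB97M-V in def2-TZVPD.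

The energies come next. The zero is the starting minimum, with gas-phase electronic energy, unless said otherwise. The crossing costs a 13.3 kcal/mol barrier in electronic energy. The barrier is that of a single initial conformer. Thermal corrections give a free energy barrier of 13.5 kcal/mol at 298 K (Grimme's treatment of low modes). Just one of the two paths over the top was calculated. The end lies 2.0 kcal/mol above the start in electronic energy. The free energy of the step at 298 K comes to 2.1 kcal/mol. The finish faces a return barrier of 11.3 kcal/mol in electronic energy.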